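Let us put the two partners side by side on the board: `C[C:5](O)=[O:3]` and `N[N:4]=[C:6]=O`. In the acid, C5 carries a methyl group, a hydroxyl group and the doubly bonded O3. In the other molecule, N4 bears an amino group and is doubly bonded to C6, which in turn is doubly bonded to a terminal oxygen. The product we draw is `C[C:5]1(O)[O:3][C:6](=O)[N:4]1N`, a four-membered ring made of C5, O3, C6 and N4.

We read the changes off these drawings. C5-N4 forms and O3-C6 forms. C5-O3 drops to a single bond, and N4-C6 drops to a single bond as well. The methyl and hydroxyl groups stay on C5, the amino group stays on N4, and the outer oxygen on C6 stays doubly bonded. At the transition state the reacting atoms form a ring of four atoms.

Two new bonds, one saddle point: which of them has come further there, and where on the path does that point lie? Before we speak of progress, a convention: bond orders are Wiberg bond orders in the IAO basis, at B3LYP-D3(BJ)/def2-SVP. With that settled, at the transition state, O3-C6 is further along than C5-N4. As for its place on the path, the saddle point is early.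

How high is the climb? For what comes now, energies are given in electronic energy at ωB97M-V/def2-TZVP//B3LYP-D3(BJ)/def2-SVP in the gas phase, unless something else is named, and a barrier is counted from the complex of the two partners. For this pair the calculation finds a 27.1 kcal/mol barrier in electronic energy above the complex of the two partners at ωB97M-V/def2-TZVP//B3LYP-D3(BJ)/def2-SVP in the gas phase. The ring then sits at a reaction energy of -6.4 kcal/mol in electronic energy between the minima at the two ends of the path at ωB97M-V/def2-TZVP//B3LYP-D3(BJ)/def2-SVP in the gas phase.

Now we step back and ask what somebody holding nothing but a set of related reactions has to go on. What do the members share?

What makes these reactions one class: C5-N4 and O3-C6 form, and C5-O3 and N4-C6 change their bond order; two reactant molecules; the RGD1 data set, computed anew at B3LYP-D3(BJ)/def2-SVP. Nothing else is shared by rule. The numbers of the class are counted over the 34 reactions of this class from the RGD1 data set that we have computed anew, each with a path of our own that joins its two ends.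

The anchor of that set is a median barrier of the class of 41.6 kcal/mol in electronic energy above the complex of the two partners. Toward the upper end of the spread we find a 90th-percentile barrier of the class of 57.0 kcal/mol, and the reaction energies centre on a median reaction energy of the class of 15.1 kcal/mol in electronic energy.

How does the card do for our pair? Here the class card's estimate of 42.1 kcal/mol for the barrier in electronic energy above the complex of the two partners at ωB97M-V/def2-TZVP//B3LYP-D3(BJ)/def2-SVP in the gas phase, made without this reaction, came out 15.0 kcal/mol too high. The yardstick for the card over its own set is a mean absolute error of 10.0 kcal/mol for the card's own estimate of the barrier in electronic energy (the median of the other members), each member left out in turn.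

The lengths remain. For the spread of the second new bond, the set runs from a 10th-percentile O3-C6 length of 1.61 Å at the transition states of the class to a 90th-percentile O3-C6 length of 2.16 Å, and for the other bond we have a 10th-percentile C5-N4 length of 1.54 Å. Turning to our own pair, the class card's estimate of 1.94 Å for C5-N4 at the transition state, made without this reaction, came out 0.29 Å too short. Likewise, the class card's estimate of 1.84 Å for O3-C6 at the transition state, made without this reaction, came out 0.14 Å too long. The optimised saddle point itself has C5-N4 at 2.23 Å and O3-C6 at 1.70 Å at the transition state.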